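The forecaster pictured a three-atom chain of carbon, sulfur and oxygen closing onto a two-carbon partner, and it reasoned that the two ends of that chain would behave differently. Partner A is `C[C:3](C)=[S+:9][O-:2]`, which bears O2, C3 and S9, and partner B is `[CH2:8]=[CH2:6]`, which bears C6 and C8. As drawn, C3 is double-bonded to S9, which bears the formal positive charge, and O2 on S9 bears the formal negative charge. C3 also carries two methyl groups, while partner B has no substituent on either carbon. Two bonds must form, C3-C8 and O2-C6. C3-S9 drops to a single bond, C8-C6 drops to a single bond, and the product is a five-membered ring of C3, S9, O2, C6 and C8.

The forecaster reasoned that the two methyl groups would hold C3 back from C8. It expected a carbon-carbon bond to be the longer kind, so the C3-C8 distance should be the longer of the two at the transition state. It reasoned that the oxygen end with the negative charge would be the more nucleophilic one. C6 should be easy to reach with nothing attached to it. The forecaster concluded that O2-C6 would be the more advanced of the two new bonds.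

For the height of the climb, the forecaster judged that partner B would have nothing on it to narrow the frontier orbital gap. The two methyl groups on C3 should add to the cost, so the barrier should be higher than for the easiest additions of this type. It should still stay within the range usual for a ring closure of this sort. The forecaster reasoned that two strong new single bonds would replace two double-bond links and that energy would be released. It expected the ring and the weak sulfur-oxygen bond to temper that gain. The forecaster concluded that a moderate release of energy would put the transition state at a central position.

Now the calculation. The saddle point has a single imaginary frequency of 451i cm-1, and along the path the bonds change in one stage. The reacting atoms there form a ring of five atoms. The optimised structure has C3-C8 at 2.20 Å at the transition state. The forecast of 2.30 Å for C3-C8 came out 0.10 Å too long, which counts as a hit. For the carbon-oxygen contact, the same structure has O2-C6 at 2.18 Å. The forecast of 2.05 Å for O2-C6 came out 0.13 Å too short, which counts as a hit. The finished ring has C3-C8 at 1.55 Å at the product end of the path and O2-C6 at 1.43 Å. Of the stretching of the two forming bonds in the imaginary mode, C3-C8 makes up 61%.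

Bonding comes next, and the bond orders are of Wiberg's kind, in the IAO basis and the charges are IAO charges, at B3LYP-D3(BJ)/def2-SVP. The two new bonds show a C3-C8 bond order of 0.39 at the transition state and an O2-C6 bond order of 0.33. The bonds of the two partners show a C3-S9 bond order of 1.26, a C8-C6 bond order of 1.56 and an S9-O2 bond order of 1.14. C3-C8 has covered 39% of the way to its product bond order, and O2-C6 has covered 33% of the way to its product bond order. By this measure, the blind forecast that O2-C6 would be the more advanced of the two new bonds does not hold. The two forming bonds have made 36% of their change in bond order on average, with a synchronicity of 0.92 at the transition state. The blind forecast that the transition state would be central does not hold: this is an early transition state.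

Charge moves between the molecules as well: partner B has given up 0.06 e of charge at the transition state, and partner A has taken up 0.06 e of charge at the transition state. On the orbital side, the gap from the HOMO of partner A to the LUMO of partner B at B3LYP-D3(BJ)/def2-SVP, 6.5 eV, is larger than the gap from the HOMO of partner B to the LUMO of partner A at B3LYP-D3(BJ)/def2-SVP, 5.7 eV.

Now the energies. What follows is electronic energy at M06-2X/def2-TZVP on geometries from B3LYP-D3(BJ)/def2-SVP in the gas phase wherever nothing else is named, with each barrier counted from the complex of the two partners. Bending the two partners into shape has its price, and the electronic distortion energy of partner A at B3LYP-D3(BJ)/def2-SVP in the gas phase, 17.9 kcal/mol, is larger than that of partner B, 6.4 kcal/mol. Set against that price stands an electronic interaction energy of -10.5 kcal/mol between the two distorted partners at the transition state at B3LYP-D3(BJ)/def2-SVP in the gas phase. The ring closure comes with a -29.3 kcal/mol reaction energy in electronic energy between the minima at the two ends of the path at M06-2X/def2-TZVP//B3LYP-D3(BJ)/def2-SVP in the gas phase. How high is the climb itself? On the geometries optimised at B3LYP-D3(BJ)/def2-SVP, the saddle point's and those of the minima on both sides, the barrier in electronic energy above the complex of the two partners in the gas phase comes to 19.4 kcal/mol at B3LYP-D3(BJ)/def2-SVP, 20.5 kcal/mol at M06-2X/6-31G(d), 18.5 kcal/mol at PBE0-D3(BJ)/def2-SVP, 23.2 kcal/mol at ωB97X-D/def2-SVP and 26.7 kcal/mol at M06-2X/def2-TZVP. The blind forecast of 22.0 kcal/mol for the barrier in electronic energy above the complex of the two partners at M06-2X/def2-TZVP//B3LYP-D3(BJ)/def2-SVP in the gas phase came out 4.7 kcal/mol too low.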